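`FC(F)(F)[C:7]#[N+:3][O-:2].C/[CH:4]=[N:5]/c1ccc(Cl)cc1`

The bonds to be made, C7-N5 and O2-C4, join the labelled atoms of the reaction as drawn: `FC(F)(F)[C:7]#[N+:3][O-:2].C/[CH:4]=[N:5]/c1ccc(Cl)cc1>>C[C@@H:4]1[O:2][N:3]=[C:7](C(F)(F)F)[N:5]1c1ccc(Cl)cc1`. The step drawn here, read from left to right, is a 1,3-dipolar cycloaddition of a nitrile oxide to an imine.

One partner, `[O-:2][N+:3]#[C:7]C(F)(F)F`, is trifluoroacetonitrile oxide, and its reacting atoms form the open chain C7, N3, O2. C7 carries the trifluoromethyl group and no hydrogen. C7 is drawn triple-bonded to N3, and N3 is drawn single-bonded to O2. N3 bears a formal positive charge and O2 a formal negative charge, so the molecule as a whole is neutral.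

The other partner, `C/[CH:4]=[N:5]/c1ccc(Cl)cc1`, is the imine of acetaldehyde and para-chloroaniline. C4 carries a methyl group and one hydrogen, and it is drawn double-bonded to N5. N5 carries a para-chlorophenyl ring, and the double bond is drawn with the E arrangement. Neither C4 nor N5 bears a formal charge.

The labels fix the pairing of the ends: the carbon C7 meets the imine nitrogen N5, and the oxygen O2 meets the imine carbon C4. Between the two sides of the arrow, C7-N3 drops to a double bond and N5-C4 drops to a single bond. O2-N3 is drawn single on both sides. No bond of the drawing breaks, and every atom of the two partners stands in the one product.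

The product, `C[C@@H:4]1[O:2][N:3]=[C:7](C(F)(F)F)[N:5]1c1ccc(Cl)cc1`, holds a new ring closed through O2, N3, C7, N5 and C4, and it carries no formal charges. C7 now bears the trifluoromethyl group, N5, and N3 by a double bond. C4 bears the methyl group, one hydrogen, O2 and N5, and it is drawn as a stereocentre. N5 bears the para-chlorophenyl ring, C4 and C7.

Both barriers count from the separated molecules, at B3LYP-D3(BJ)/def2-SVP, with geometries and harmonic frequencies of that level, as ideal gases at 298.15 K and 1 atm each; in this class two molecules meet at the saddle point. From electronic to Gibbs free energy a barrier adds three changes: zero-point energy, thermal enthalpy, and entropy times minus the temperature. The barrier goes from 2.4 kcal/mol in electronic energy to 16.5 kcal/mol in free energy: by +14.1 kcal/mol. By itself the entropy term is +13.8 kcal/mol: two molecules that moved freely are one unit at the saddle point, and that motion is now vibration. In the 57 reactions counted for this class the median correction is +13.4 kcal/mol, four in five from +11.7 kcal/mol to +14.5 kcal/mol; here it lies inside that range. A margin of 1.7 kcal/mol around the electronic barrier plus 13.4 kcal/mol took in at least four in five of these reactions: keep it for a further reaction. Here: 2.4 kcal/mol plus 13.4 kcal/mol makes 15.8 kcal/mol, against 16.5 kcal/mol computed: 0.7 kcal/mol apart, inside the margin.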